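`CCC(=O)C(C)(C)[C:4]#[CH:2].C[S:7][OH:8]>>CCC(=O)C(C)(C)/[CH:4]=[CH:2]/[S@:7](C)=[O:8]`

`CC(C)([N+](=O)[O-])[C:4]#[CH:2].C[S:7][OH:8]>>CC(C)([N+](=O)[O-])/[CH:4]=[CH:2]/[S@@:7](C)=[O:8]`

As drawn, from left to right, either reaction is a syn addition of a sulfenic acid to an alkyne over five centres, giving the vinyl sulfoxide.

The single change between the two structures is one group: the propanoyl member carries a propanoyl group, a ketone carbonyl with an ethyl chain, and the nitro member carries a nitro group, its nitrogen bonded straight to carbon. Everything else is shared. Each alkyne is a terminal one, with C2 as the end carbon holding its hydrogen and C4 as the inner carbon. C4 is bonded to a quaternary carbon with two methyl groups, and the changed group is attached to that same quaternary carbon. The group stands on the atom next to C4 and itself gains and loses no bond. The partner in both members is the same small sulfenic acid, with a methyl group and a hydroxyl group on sulfur S7; O8 is the hydroxyl oxygen and H8 its hydrogen. In the same step, the C2-S7 bond forms, the C4-H8 bond forms, the O8-H8 bond breaks, C4-C2 drops to a double bond, and S7-O8 rises to a double bond. O8 stays on sulfur. Each product is an alkene with a methyl sulfoxide on C2, and with H8 and the quaternary carbon on C4.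

Two barriers that lie 1.0 kcal/mol or less apart count as too close to call; the barriers are told in electronic energy, in the gas phase; both levels are asked on one set of geometries, optimised at B3LYP-D3(BJ)/def2-SVP; the two barriers have one kind of zero: the separated molecules.

At M06-2X/def2-TZVP the barrier is 16.3 kcal/mol for the propanoyl member and 11.1 kcal/mol for the nitro member; the gap is 5.2 kcal/mol, and the lower barrier is the nitro member's.

At ωB97M-V/def2-TZVP the calculation gives 15.4 kcal/mol for the propanoyl member and 10.6 kcal/mol for the nitro member, a gap of 4.8 kcal/mol with the nitro member as the lower.

Set against M06-2X/def2-TZVP, ωB97M-V/def2-TZVP moves the propanoyl member's barrier by -0.9 kcal/mol and the nitro member's by -0.5 kcal/mol; the gap, the nitro member's barrier less the propanoyl member's, goes from -5.2 kcal/mol to -4.8 kcal/mol: a move of 0.4 kcal/mol.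

Across 217 counted pairs of 172 reactions in this class, barriers move by 0.7 kcal/mol in the median, gaps by 0.2 kcal/mol, each taken without its sign; in eight of ten pairs the gap moves by 0.4 kcal/mol at most; of the 104 pairs whose gap is called at M06-2X/def2-TZVP, the order is kept at ωB97M-V/def2-TZVP by 95, turned round by none and too close to call for 9; the count holds this pair too.

With a further pair of the class in view, take the gap at M06-2X/def2-TZVP as the estimate of the gap at ωB97M-V/def2-TZVP, usually to within 0.4 kcal/mol; the barriers themselves move at least twice as far: 0.7 kcal/mol in the median against 0.2 kcal/mol; how true either level is lies outside these numbers.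

Here the gap moves by 0.4 kcal/mol and so lies within the 0.4 kcal/mol that eight of ten keep; the nitro member has the lower barrier at M06-2X/def2-TZVP and at ωB97M-V/def2-TZVP alike: the order holds.

How often such an estimate holds was counted on some computed cases of the class; for further cases it may hold less often.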